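`Clc1ccc(/[CH:5]=[S+:7]/[O-:8])cc1.CC[C:6]#[CH:2]`

The bonds to be made and broken between C5, C2, C6, O8 and S7 are read from the labelled reaction `Clc1ccc(/[CH:5]=[S+:7]/[O-:8])cc1.CC[C:6]#[CH:2]>>CC[C:6]1=[CH:2][C@@H:5](c2ccc(Cl)cc2)[S:7][O:8]1`. The step drawn here, read from left to right, is a 1,3-dipolar cycloaddition of a sulfine (a thiocarbonyl oxide) to an alkyne. Two bonds form, C5-C2 and O8-C6. No bond between the labelled atoms disappears from the drawing. C5-S7 drops to a single bond, and C2-C6 drops to a double bond. O8-S7 is drawn as a single bond on both sides of the arrow.

The sulfine `[O-:8]/[S+:7]=[CH:5]/c1ccc(Cl)cc1` contains the three-atom chain C5, S7, O8. C5 is doubly bonded to S7, S7 carries a formal positive charge, and O8, at the end of the chain, carries a formal negative charge. C5 bears one hydrogen and a para-chlorophenyl group, with the chlorine on the ring carbon opposite the one attached to C5. S7 and O8 bear no further group.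

The alkyne `[CH:2]#[C:6]CC` is terminal. Its triple bond joins C2, which bears a hydrogen, to C6, which bears an ethyl group, so the methylene carbon of that ethyl group stands next to C6.

The two partners are joined end to end. The carbon end of the sulfine, C5, bonds to the hydrogen-bearing alkyne carbon, C2, and the oxygen end, O8, bonds to the ethyl-bearing alkyne carbon, C6.

The product `CC[C:6]1=[CH:2][C@@H:5](c2ccc(Cl)cc2)[S:7][O:8]1` is a neutral five-membered ring of three carbon atoms, one sulfur atom and one oxygen atom, and the formal charges of the sulfine are gone from the drawing. In this ring, C6 carries the ethyl group and is bonded to O8 and, by the double bond, to C2. C2 keeps its hydrogen and is bonded to C5. C5 keeps its hydrogen and its para-chlorophenyl group, is bonded to S7, and is drawn as a stereocentre. S7 links C5 to O8.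

At the saddle point, the reacting atoms C5, C2, C6, O8 and S7 form a ring of five atoms. How far have C5-C2 and O8-C6 come at that point, and where does this step stand among others of its class?

At B3LYP-D3(BJ)/def2-SVP in the gas phase: electronic energies, counted from the complex of the two partners; a bond's progress is the share made of its change in Wiberg bond order between the path's two ends. The barrier comes to 16.6 kcal/mol, the reaction energy to -55.7 kcal/mol. At the saddle point C5-C2 measures 2.16 Å (bond order 0.36) and O8-C6 measures 2.22 Å (bond order 0.26). There the two forming bonds have come 30% of their way on the mean; in its class, 405 steps computed alike, the median is 30% and eight of ten lie between 28% and 31%: this step lies at that median. Of these steps the half with a reaction energy of -57.5 kcal/mol or under has its saddle points at a median of 29%, the other half at 30%: within a point of each other: in this class the two halves do not part; this step is of the less downhill half. Its class beside two others computed alike, in the order of their median reaction energies; each gives that median and the median of how far the bonds have come at the saddle points: this step's class, 405 steps: -57.5 kcal/mol, 30%; a transfer of two hydrogens from formic acid to a carbonyl group, drawn as one step, 66 steps: -17.7 kcal/mol, 42%; a 1,3-shift of a silyl group from nitrogen to oxygen, 46 steps: +9.2 kcal/mol, 51%. Within 2 points of the median of this step's class: there lie eight of ten or more of its steps, and so much a next step of the class has to allow for. A basis as small as def2-SVP describes oxidised sulfur poorly. With the geometries unchanged, a better level, ωB97M-V/def2-TZVP, gives this step a barrier of 22.6 kcal/mol and a reaction energy of -49.2 kcal/mol. At ωB97M-V/def2-TZVP the median reaction energy for this step's class would be about -50 kcal/mol in place of -57.5 kcal/mol.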